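`COC(=O)[C:5]1=[C:7](C)[CH2:1][S@:9](=O)[O:3][CH2:4]1>>COC(=O)[C:5]([C:7](C)=[CH2:1])=[CH2:4].O=[S:9]=[O:3]`

`CC(C)[C:5]1=[C:7](C)[CH2:1][S@:9](=O)[O:3][CH2:4]1>>CC(C)[C:5]([C:7](C)=[CH2:1])=[CH2:4].O=[S:9]=[O:3]`

One class holds both reactions shown: taken from left to right as drawn, either one is a retro-hetero-Diels-Alder loss of sulfur dioxide from a sultine to a diene.

The single change between the two structures sits on C5: the methoxycarbonyl member carries a methoxycarbonyl group there, the isopropyl member an isopropyl group. On the left-hand side of each reaction stands one molecule, a ring of six atoms made up of C5, C7, C1, S9, O3 and C4, with a double bond between C5 and C7 and a further oxygen doubly bonded to S9. On the right-hand side stand two molecules: an open-chain diene with methylene ends at C1 and C4, and sulfur dioxide, which holds S9 and O3. In both members the C1-S9 bond breaks and the C4-O3 bond breaks. C1-C7 rises to a double bond, C5-C4 rises to a double bond, and O3-S9 rises to a double bond. C7-C5 drops to a single bond. The changed group is bonded to C5 on each side, and C5 is itself an atom whose bonds change, as it belongs to both C7-C5 and C5-C4. On the right-hand side, the group stands on the inner diene carbon that carries the C4 methylene end.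

The four reaction energies are electronic energies, computed for the gas phase; reactants and products keep the structures optimised at B3LYP-D3(BJ)/def2-SVP, at whichever level their energy is computed; reaction energies are ranked with their signs, the more negative being the lower, and not ranked at 1.0 kcal/mol or less apart; either member's reaction energy is a difference between the separate, relaxed molecules of the two sides: right-hand side less left-hand side.

At B3LYP-D3(BJ)/def2-SVP, 16.9 kcal/mol is computed as the reaction energy of the methoxycarbonyl member, 18.8 kcal/mol as that of the isopropyl member: a difference of 1.9 kcal/mol, and the methoxycarbonyl member lies lower.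

The methoxycarbonyl member has a reaction energy of 7.4 kcal/mol at B3LYP-D3(BJ)/def2-TZVP, the isopropyl member one of 8.3 kcal/mol: a difference of 0.9 kcal/mol, too close to call.

Subtracting the methoxycarbonyl member's reaction energy from the isopropyl member's gives the energy of a formal exchange: the isopropyl member's reaction forwards, the methoxycarbonyl member's backwards.

As the level changes, the methoxycarbonyl member's reaction energy shifts by -9.5 kcal/mol, the isopropyl member's by -10.5 kcal/mol: the difference goes from +1.9 kcal/mol to +0.9 kcal/mol, a change of 1.0 kcal/mol.

From 266 reactions of this class 306 pairs were formed and counted: a reaction energy shifts by 10.7 kcal/mol in the median, a difference by 0.3 kcal/mol (sizes only); eight in ten differences change by 0.9 kcal/mol at most; of 159 pairs with a lower member at B3LYP-D3(BJ)/def2-SVP, that member is still the lower at B3LYP-D3(BJ)/def2-TZVP in 130, the other one in none, and the call is too close in 29; the pairs counted for the class include this pair.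

If a further pair from the class is to be judged, estimate the difference at B3LYP-D3(BJ)/def2-TZVP by the one at B3LYP-D3(BJ)/def2-SVP; eight times out of ten the two lie within 0.9 kcal/mol; in 130 of the 159 ranked pairs the lower member stays the same; one reaction energy alone shifts by 10.7 kcal/mol in the median, at least double the 0.3 kcal/mol of a difference; whether either level is right in itself, these counts do not say.

The rule, applied to this pair, misses by 1.0 kcal/mol, outside the 0.9 kcal/mol allowed; the methoxycarbonyl member lies lower at B3LYP-D3(BJ)/def2-SVP, while at B3LYP-D3(BJ)/def2-TZVP no lower member can be named.

How often such an estimate holds was counted on some computed cases of the class; for further cases it may hold less often.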